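The step is drawn as `c1c2c(=O)c(/C=N/c3[c:4]([O:8][C:7](C)(C)[CH:1]=[CH2:2])[cH:9][c:5](C)[cH:6]c3)coc2ccc1>>[C:5]1([C@@H:9]([C:4](C(/N=C/c2coc3c(c2=O)cccc3)=C[CH:6]=1)=[O:8])[CH2:2][CH:1]=[C:7](C)C)C`. As drawn, the step is the Claisen rearrangement of an allyl aryl ether. In the reactant, C7 carries two methyl groups and a vinyl group made up of C1 and C2, and O8 joins C7 to the ring carbon C4. One neighbour of C4 in the six-membered ring bears the imine nitrogen. The other neighbour is C9, which carries a hydrogen. Next to C9 stands C5 with its methyl group, and C6 adjoins C5. The imine and the fused ring system beyond it are drawn the same on both sides.

Which bonds have to change? C2-C9 forms and C7-O8 breaks. The remaining drawn changes are spread over the carbon chain and the ring. O8-C4, C1-C7 and C5-C6 each rise to a double bond, while C4-C9, C9-C5 and C2-C1 each drop to a single bond. In the product, O8 is a ketone oxygen on C4, C9 is a stereocentre that keeps its hydrogen, and the two methyl groups stand on C7.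

The drawings leave three matters open. How long are the forming and breaking bonds at the transition state? How far has each drawn change gone there? How high is the barrier, and where does the step finish?

The optimised saddle point shows C2-C9 at 2.19 Å and C7-O8 at 2.13 Å in the transition state. For scale, the calculation yields C7-O8 at 1.46 Å at the reactant end of the path and a C2-C9 distance of 1.57 Å at the path's product end. Throughout, Wiberg bond orders stem from GFN2-xTB. For the two bonds that form and break, the saddle point shows a C2-C9 bond order of 0.32 at the transition state and a C7-O8 bond order of 0.27. What of the bonds around the ketone carbon? Here the structure has an O8-C4 bond order of 1.45 and a C4-C9 bond order of 1.20. Further round the ring it has a C9-C5 bond order of 1.26 and a C5-C6 bond order of 1.52. In the chain of C7, C1 and C2 there are a C1-C7 bond order of 1.40 and a C2-C1 bond order of 1.50.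

Now the energies. A neural network potential named OrbMol v2 yielded energies and coordinates. Here, the zero is the minimum at the start of the path, with gas-phase electronic energy, save where noted. The calculation assigns this step a 32.3 kcal/mol barrier. Where does the product lie? The step comes out with a 6.7 kcal/mol reaction energy from start to end of the path. The barrier is that of a single starting conformer. The potential mimics ωB97M-V in def2-TZVPD. A correction fitted to DFT on similar steps lowered the energy of the saddle point by three tenths of a kcal/mol.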